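What could the forecaster see, and what could it not? It had the structures, the bonds that change, the level and the medium, and it had no number of the calculation. So the place to begin is the drawing, where any reader stands on the same footing.

The step as drawn is `FC(F)(F)/[CH:6]=[CH:2]/[CH:3]=[CH:1]/COC[CH:4]=[CH2:5]>>FC(F)(F)[C@@H:6]1[CH2:5][C@H:4]2COC[C@@H:1]2[CH:3]=[CH:2]1`. As drawn, from left to right, this step is an intramolecular Diels-Alder reaction.

On the left, a trifluoromethyl group sits on C6, and the four carbons C6, C2, C3 and C1 carry two conjugated double bonds. A methylene, an ether oxygen and a second methylene tie C1 to C4, which is joined to the terminal alkene carbon C5. Two bonds form, C1-C4 and C6-C5. C3-C2 rises to a double bond, while C1-C3, C2-C6 and C4-C5 drop to single bonds. The product as drawn holds a five-membered ring containing the ether oxygen, fused to a six-membered ring of carbons that keeps one double bond. None of this says how high the climb is, how long the new bonds are at the saddle point, or how far they have come there.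

The forecaster reasoned about each of these in turn. The forecaster argued that the trifluoromethyl group would pull electron density from the diene and leave it a poorer donor toward an unactivated alkene. Neither partner was thought to carry a strong activating group. The tether alone should help, and the barrier should sit at the high end for a thermal intramolecular step of this kind. The two forming bonds were expected to be unequal. The forecaster thought that C1-C4 would be the shorter and more advanced, because the short tether should enforce that closure. C6-C5 was expected to be the longer, since it should form at the carbon bearing the trifluoromethyl group and lie outside the tether. The forecaster concluded that the transition state would be central, synchronous enough to count as such.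

How high is the climb, then? A height means nothing until its terms are fixed. The setting, unless another is named: electronic energy, ωB97M-V/def2-TZVP//B3LYP-D3(BJ)/def2-SVP, the gas phase, with a barrier measured from the reactant at its lowest located minimum. A first question concerns the surroundings: does a continuum medium move the answer? Going from the gas phase to the SMD (solvation model based on density) continuum model of toluene at B3LYP-D3(BJ)/def2-SVP, in electronic energy, moves the barrier, counted from the reactant at its lowest located minimum, by 0.2 kcal/mol: the two values count as about the same. Going from the gas phase to the SMD (solvation model based on density) continuum model of acetonitrile at B3LYP-D3(BJ)/def2-SVP, in electronic energy, moves the barrier, counted from the reactant at its lowest located minimum, by 0.1 kcal/mol: the two values count as about the same. A second question concerns the method: how much of the height depends on the functional chosen? One set of structures, the saddle point and the minima on both sides as optimised at B3LYP-D3(BJ)/def2-SVP, gives a barrier in electronic energy above the reactant at its lowest located minimum in the gas phase of 22.0 kcal/mol at B3LYP-D3(BJ)/def2-SVP, 27.3 kcal/mol at B3LYP/6-31G(d), 26.4 kcal/mol at M06-2X/def2-TZVP, 27.6 kcal/mol at ωB97X-D/def2-TZVP and 26.4 kcal/mol at ωB97M-V/def2-TZVP. The blind forecast of 26.0 kcal/mol for the barrier in electronic energy above the reactant at its lowest located minimum at ωB97M-V/def2-TZVP//B3LYP-D3(BJ)/def2-SVP in the gas phase turned out 0.4 kcal/mol too low, which counts as a hit. The step as a whole comes with a -37.2 kcal/mol reaction energy in electronic energy between the reactant and the product, each at its lowest located minimum at ωB97M-V/def2-TZVP//B3LYP-D3(BJ)/def2-SVP in the gas phase.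

Now the geometry, which asks for another kind of evidence. Is the stationary point a genuine saddle point, and does an intermediate wait along the way? The optimised structure has a single imaginary frequency of 429i cm-1, and the path runs in one stage.

How long is the bond that closes the tether ring? The calculation arrives at C1-C4 measuring 2.18 Å at the transition state. The forecast of 2.20 Å for C1-C4 turned out 0.02 Å too long, which counts as a hit. And the bond at the carbon with the trifluoromethyl group? That one stands at C6-C5 measuring 2.33 Å. The forecast of 2.40 Å for C6-C5 turned out 0.07 Å too long, which counts as a hit. Side by side, C1-C4 at the transition state, 2.18 Å, is shorter than C6-C5, 2.33 Å. The finished bonds supply the scale, with C1-C4 measuring 1.53 Å at the product end of the path and C6-C5 measuring 1.55 Å.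

Can a distance alone say how far a bond has come? It needs a measure of bonding beside it. By bond order is meant the Wiberg bond order in the IAO basis, by charge the IAO charge, at B3LYP-D3(BJ)/def2-SVP. On that measure the forming pair shows C1-C4 with a bond order of 0.34 at the transition state and C6-C5 with a bond order of 0.33. The conjugated chain has C3-C2 with a bond order of 1.38, C1-C3 with a bond order of 1.47 and C2-C6 with a bond order of 1.50. The alkene contributes C4-C5 with a bond order of 1.53.

Is the motion across the saddle point shared evenly? C1-C4 makes up 51% of the stretching of the two forming bonds in the imaginary mode, and C6-C5 makes up 49% of the stretching of the two forming bonds in the imaginary mode. The calculation assigns a synchronicity of 0.98 at the transition state. C1-C4 and C6-C5 are about equally far along at the transition state.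

What remains is the place of the saddle point along the path, and for that the progress of each bond has to be known. C1-C4 has made 35% of its change in bond order at the transition state, and C6-C5 has made 33% of its change in bond order. The two forming bonds have made 34% of their change in bond order on average. The blind forecast that the transition state would be central does not hold: the transition state is early.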